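Two reactions to keep straight, the cyclopentyl member first, then the 2-furyl member: `C1CCC([C:9]2=[CH:5][CH2:6]O[CH2:1]2)C1>>C1CCC([c:9]2[cH:5][cH:6]o[cH:1]2)C1.[H][H]` and `c1coc([C:9]2=[CH:5][CH2:6]O[CH2:1]2)c1>>c1coc(-[c:9]2[cH:5][cH:6]o[cH:1]2)c1.[H][H]`.

One class holds both reactions shown: taken from left to right as drawn, either one is a loss of dihydrogen from a five-membered ring (a 1,4-elimination across the ring).

Single change between the two: the group on C9, a cyclopentyl ring in the cyclopentyl member and a 2-furyl ring in the 2-furyl member. Left-hand side of each: one molecule, a five-membered ring of C9, C5, C6, oxygen and C1, with C9-C5 drawn double and with C1 and C6 as the two methylene carbons on the oxygen. Right-hand side of each: two molecules, dihydrogen and the ring as a furan. Gone on the right: H1-C1 breaks and C6-H6 breaks. New on the right: H1-H6 forms, and this is the dihydrogen molecule. In the ring, C9-C5 drops to a single bond, C1-C9 rises to a double bond, and C5-C6 rises to a double bond. The group sits on C9 on both sides. That atom carries neither departing hydrogen, but both C1-C9 and C9-C5 end on it. The group is therefore next to C1, which loses H1, and two bonds from C6, which loses H6, by way of C5.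

The same structures, optimised at B3LYP-D3(BJ)/def2-SVP, are used for both kinds of energy, and the harmonic frequencies come from that level; a reaction energy is, for both members, the difference between the separate, relaxed molecules of the two sides, left-hand side subtracted from right-hand side; what is compared throughout is the reaction energy at B3LYP-D3(BJ)/def2-SVP in the gas phase; which member has the lower, that is the more negative, reaction energy is said only for differences above 1.0 kcal/mol; in the free energies the temperature is 298.15 K and each molecule is an ideal gas at 1 atm; two product molecules have more free motion than the one reactant had, and only the free energy counts that gain of entropy.

The reaction energies in electronic energy are 13.5 kcal/mol (the cyclopentyl member) and 14.4 kcal/mol (the 2-furyl member); neither is named as the lower, since 0.9 kcal/mol is too close to call.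

Taken in free energy, the reaction energy is -1.7 kcal/mol in the cyclopentyl member's case and 0.2 kcal/mol in the 2-furyl member's, so that the cyclopentyl member lies 1.9 kcal/mol lower.

On paper, the 2-furyl member's reaction forwards and the cyclopentyl member's backwards add up to an exchange, whose energy is the 2-furyl member's reaction energy less the cyclopentyl member's.

The cyclopentyl member's reaction energy shifts by -15.2 kcal/mol between electronic energy and free energy; the 2-furyl member's shifts by -14.2 kcal/mol; the difference between the two changes by 1.0 kcal/mol, from +0.9 kcal/mol to +1.9 kcal/mol.

The count for this class covers 213 pairs built from 178 reactions: by size, reaction energies shift by 14.7 kcal/mol in the median and differences change by 0.2 kcal/mol; eight in ten differences change by no more than 0.4 kcal/mol; of 88 pairs with a lower member in electronic energy, that member is still the lower in free energy in 74, the other one in none, and the call is too close in 14; this pair was itself counted.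

For a pair of the class that was not counted, carry the difference in electronic energy over unchanged; eight times out of ten the difference in free energy lies within 0.4 kcal/mol of that; in 74 of the 88 ranked pairs the lower member stays the same; the 0.2 kcal/mol of a difference compares with 14.7 kcal/mol for a reaction energy on its own: at least double; the accuracy of the harmonic treatment is not what these counts test.

Held against that rule, this pair's difference changes by 1.0 kcal/mol, outside the rule's 0.4 kcal/mol; in electronic energy no lower member can be named, while in free energy the cyclopentyl member lies lower.

How often such an estimate holds was counted on some computed cases of the class; for further cases it may hold less often.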